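`FC(F)(F)[C:2]#[N+:5][S-:4].CO[C@@H](C)[CH:3]=[O:8]`

A trifluoromethyl group sits on C2 of `FC(F)(F)[C:2]#[N+:5][S-:4]`, and C2 carries nothing else beside its bond to N5. On the other partner, `CO[C@@H](C)[CH:3]=[O:8]`, C3 is an aldehyde carbon with one hydrogen, and next to it stands a stereocentre bearing a methoxy group and a methyl group. The step as drawn is `FC(F)(F)[C:2]#[N+:5][S-:4].CO[C@@H](C)[CH:3]=[O:8]>>CO[C@@H](C)[C@@H:3]1[C:2](C(F)(F)F)=[N:5][S:4][O:8]1`. The step drawn here, read from left to right, is a 1,3-dipolar cycloaddition of a nitrile sulfide to a carbonyl group. This way round is one of two ways in which these two partners could add; calculation alone does not settle which way such partners take in an experiment.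

On the left, C2, N5 and S4 form an open chain, with a triple bond from C2 to N5, a formal plus charge on N5 and a formal minus charge on S4. C3 and O8 share the double bond of the aldehyde. The right side is one neutral molecule with a five-membered ring of two carbons, one nitrogen, one sulfur and one oxygen. Two bonds are new: C2-C3 forms between the two carbons, and S4-O8 forms between sulfur and oxygen. No bond is gone outright. C3-O8 drops to a single bond, and C2-N5 is drawn double in the product. In the product C2 holds the trifluoromethyl group, and C3 holds its hydrogen, O8 and the carbon with the methoxy group. S4 is bonded to N5 and O8 and to nothing else, and the formal charges are gone. C3 is now a stereocentre as drawn.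

By reaction energy is meant the difference between the separate, relaxed molecules of the two sides; the energies are electronic, in the gas phase; both levels are run on one set of geometries, from B3LYP-D3(BJ)/def2-SVP. This step's reaction energy reads -19.2 kcal/mol at B3LYP/def2-SVP and -27.2 kcal/mol at B3LYP-D3(BJ)/def2-SVP; that is a shift of -8.0 kcal/mol. For this class (63 counted steps), the same change of level shifts the reaction energy by -7.3 kcal/mol in the median, by -9.4 kcal/mol to -5.6 kcal/mol in eight of ten; not among those counted, this step lies inside that span. Given a further step of the class, the reaction energy at B3LYP-D3(BJ)/def2-SVP is estimated as the one at B3LYP/def2-SVP less 7.3 kcal/mol; the margin is 2.1 kcal/mol (how far the span above reaches from its median); such a margin covers the move from one level to the other and says nothing of the error left at the second. Applied to this step, the rule turns -19.2 kcal/mol into -26.5 kcal/mol (less 7.3 kcal/mol); at B3LYP-D3(BJ)/def2-SVP the calculation gives -27.2 kcal/mol; 0.7 kcal/mol apart, inside the margin. This step's reaction energy is better taken from ωB97M-V/def2-TZVP, which on the same geometries gives -38.6 kcal/mol.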